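`CO[C:4]([CH:3]=[CH2:1])=[CH2:6].O=C1C=CC(=O)[CH:2]=[C:9]1F`

The ring to watch has six atoms, C1, C3, C4, C6, C2 and C9: it is the ring of the reacting atoms at the saddle point of this step, `CO[C:4]([CH:3]=[CH2:1])=[CH2:6].O=C1C=CC(=O)[CH:2]=[C:9]1F>>CO[C:4]1=[CH:3][CH2:1][C@@:9]2(F)C(=O)C=CC(=O)[C@H:2]2[CH2:6]1`. Start with what the drawing offers. The diene `[CH2:1]=[CH:3][C:4](=[CH2:6])OC` carries a methoxy group on C4, and its two methylene ends are C1 and C6. The partner `O=C1C=CC(=O)[C:9](F)=[CH:2]1` is a six-membered ring with two carbonyl groups, and its C9-C2 double bond has fluorine on C9 and hydrogen on C2. Two bonds form, C1-C9 and C6-C2. C3-C4 rises to a double bond. C1-C3 drops to a single bond, C4-C6 drops to a single bond, and C9-C2 drops to a single bond. The product has a new six-membered ring, fused to the old one at C9 and C2, with fluorine on C9 and the methoxy group on C4.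

The step drawn here, read from left to right, is a Diels-Alder reaction.

The saddle point and the minima on both sides were optimised at B3LYP-D3(BJ)/def2-SVP, and each further level is a single point on those geometries. A chemist planning this reaction has plain questions. How high is the barrier? How much energy separates the two sides? How far do those numbers differ from one level to the next?

The level here is B3LYP-D3(BJ)/def2-SVP in the gas phase and the kind of energy electronic energy, save where another is named; a barrier is measured from the separated molecules. For this step the calculation gives a barrier of 7.5 kcal/mol above the separated molecules, in electronic energy at B3LYP-D3(BJ)/def2-SVP in the gas phase. Between the two sides stands a -44.1 kcal/mol reaction energy between the separate, relaxed molecules of the two sides, in electronic energy at B3LYP-D3(BJ)/def2-SVP in the gas phase.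

Now the structures stay as they are. These geometries then give a barrier of 7.0 kcal/mol above the separated molecules, in electronic energy at B3LYP-D3(BJ)/6-31G(d)//B3LYP-D3(BJ)/def2-SVP in the gas phase. The two sides are separated by a -43.5 kcal/mol reaction energy between the separate, relaxed molecules of the two sides, in electronic energy at B3LYP-D3(BJ)/6-31G(d)//B3LYP-D3(BJ)/def2-SVP in the gas phase. In electronic energy in the gas phase, the change from B3LYP-D3(BJ)/def2-SVP to B3LYP-D3(BJ)/6-31G(d)//B3LYP-D3(BJ)/def2-SVP moves the barrier, counted from the separated molecules, by 0.5 kcal/mol, which counts as about the same.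

The same structures come up again. The saddle point now stands at a barrier of 19.8 kcal/mol above the separated molecules, in electronic energy at B3LYP/6-31G(d)//B3LYP-D3(BJ)/def2-SVP in the gas phase. For the two sides there is a -34.1 kcal/mol reaction energy between the separate, relaxed molecules of the two sides, in electronic energy at B3LYP/6-31G(d)//B3LYP-D3(BJ)/def2-SVP in the gas phase. In electronic energy in the gas phase, the change from B3LYP-D3(BJ)/def2-SVP to B3LYP/6-31G(d)//B3LYP-D3(BJ)/def2-SVP raises the barrier, counted from the separated molecules, by 12.3 kcal/mol.

The structures get one last turn. Here the calculation arrives at a barrier of 15.5 kcal/mol above the separated molecules, in electronic energy at ωB97M-V/def2-TZVP//B3LYP-D3(BJ)/def2-SVP in the gas phase. The two sides come out with a -46.3 kcal/mol reaction energy between the separate, relaxed molecules of the two sides, in electronic energy at ωB97M-V/def2-TZVP//B3LYP-D3(BJ)/def2-SVP in the gas phase. In electronic energy in the gas phase, the change from B3LYP-D3(BJ)/def2-SVP to ωB97M-V/def2-TZVP//B3LYP-D3(BJ)/def2-SVP raises the barrier, counted from the separated molecules, by 8.0 kcal/mol.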